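In `CC(=O)O[C:9]#[C:8][CH2:1][O:4][CH:7]=[CH2:6]>>CC(=O)O[C:9]([CH2:6][CH:7]=[O:4])=[C:8]=[CH2:1]`, the bond to be made is C6-C9, between two carbon atoms, and the bond to be broken is O4-C1, between the ether oxygen and a methylene carbon. As drawn, from left to right, this step is a propargyl Claisen-type [3,3]-sigmatropic rearrangement to an allene.

What is the reactant? It is an open chain, and it holds two unsaturated units joined through O4. On one side stands a vinyl group: C6 is its terminal methylene carbon, and C7 bears one hydrogen and O4. O4 links C7 to the methylene carbon C1. C1 is bonded to C8, and C8 is triple-bonded to C9. C9 bears the oxygen of an acetate group, and none of the bonds of that group changes in this step.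

Which atoms take part? There are six: C6, C7, O4, C1, C8 and C9. At the saddle point they form a ring of six atoms, linked in that sequence, and C6-C9 closes it while O4-C1 is the bond that opens.

What becomes of the bonds that stay? C7-O4 rises to a double bond. C6-C7 drops to a single bond. C1-C8 rises to a double bond. C8-C9 drops to a double bond, and the triple bond is lost.

What is new in the product? `[CH2:1]=[C:8]=[C:9]([CH2:6][CH:7]=[O:4])OC(C)=O` is again an open chain, now with an aldehyde group and an allene. C7 is the aldehyde carbon, with O4 as its carbonyl oxygen. C9, C8 and C1 make up the allene, and C1 is its terminal methylene carbon. C9 bears the acetate oxygen and the new methylene carbon C6.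

In this class one molecule passes through the saddle point; level, geometries and harmonic frequencies: B3LYP-D3(BJ)/def2-SVP, gas phase; both barriers count from the reactant at its lowest located minimum. Added here is the change in zero-point energy, the energy that a molecule's vibrations keep even at absolute zero. This reaction's barrier: 24.9 kcal/mol in electronic energy, 23.8 kcal/mol with zero-point energy; the correction is -1.1 kcal/mol. Four in five of 177 counted reactions of the class show a correction from -2.0 kcal/mol to -1.1 kcal/mol, median -1.8 kcal/mol. What to try on a further reaction of the class: take off 1.8 kcal/mol, allow a margin of 0.7 kcal/mol; at least four cases in five stayed inside that. Here: 24.9 kcal/mol less 1.8 kcal/mol leaves 23.1 kcal/mol, against 23.8 kcal/mol computed: 0.7 kcal/mol apart, inside the margin.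

How often such an estimate holds was counted on some computed cases of the class; for further cases it may hold less often.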